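`O=[N+]([O-])[C:5]1=[CH:8][C@H:2]2CC[C@@H:7]1[C:6]2=[O:9]`

A nitro group sits on C5 of the reactant and the carbonyl oxygen O9 sits on C6, in the reaction `O=[N+]([O-])[C:5]1=[CH:8][C@H:2]2CC[C@@H:7]1[C:6]2=[O:9]>>[O+:9]#[C-:6].O=[N+]([O-])[C:5]1=[CH:7]CC[CH:2]=[CH:8]1`.

The step drawn here, read from left to right, is a cheletropic loss of carbon monoxide from a cyclic ketone to a diene.

What else sits on the reacting carbons? C8, bonded to C5 by the drawn carbon-carbon double bond, carries one hydrogen. C2 and C7 are the two bridgehead carbons, and each carries one hydrogen and one methylene group. The two methylene groups are bonded to each other. C7 is bonded directly to C5, the carbon with the nitro group. C2 is bonded to C8, the carbon with the hydrogen. The two carbons attached to C6 therefore differ in their neighbours.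

What is the frame that holds these atoms? The reactant `[O:9]=[C:6]1[C@H:7]2CC[C@@H:2]1[CH:8]=[C:5]2[N+](=O)[O-]` is bicyclic: a six-membered carbon ring spanned by a one-carbon bridge, and that bridge is the carbonyl group. The ring runs through C5, C8, C2, the two methylene carbons and C7. The bridge is C6, set between C2 and C7. Both bridgehead carbons are drawn as stereocentres in the reactant, and neither is one in the product.

Which bonds break? C2-C6 breaks, and C7-C6 breaks. These are the only two bonds that attach C6 to the frame. C6 leaves with O9 as carbon monoxide, `[C-]#[O+]`. No bond appears between atoms that were apart in the reactant.

What becomes of the carbons left behind? C8-C5 drops to a single bond. C2-C8 rises to a double bond. C5-C7 rises to a double bond. The product is the diene `O=[N+]([O-])[C:5]1=[CH:7]CC[CH:2]=[CH:8]1`, whose four diene carbons run in the order C7, C5, C8, C2. The nitro group stays on C5, now an inner carbon of that diene, and its own bonds are unchanged as drawn. The two methylene groups close the six-membered ring of the product.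

What happens at the departing fragment? C6-O9 is drawn as a double bond in the ketone and as a triple bond in carbon monoxide, which carries a formal positive charge on O9 and a formal negative charge on C6.

How high is the path, how far have the two breaking bonds come at its saddle point, and where does this step stand among its class?

Energies are electronic, at B3LYP-D3(BJ)/def2-SVP in the gas phase, counted from the minimum at the reactant end of the path; how far a bond has come means the share made of its change in Wiberg bond order between the path's two ends. The barrier comes to 30.1 kcal/mol, the reaction energy to +4.0 kcal/mol. The saddle point has C2-C6 at 2.24 Å (bond order 0.32) and C7-C6 at 1.99 Å (bond order 0.46). The 333 steps of its class, computed alike, have a median of 58% for how far the two breaking bonds have come at the saddle point, and eight of ten lie between 56% and 60%; here it is 57% on the mean: this step lies at the lower edge of that span. These steps split at their median reaction energy, +28.4 kcal/mol: the less uphill half has its saddle points at a median of 57%, the other half at 58%: in this class the two halves do not part clearly; this step is of the less uphill half. Three classes computed alike, in the order of their median reaction energies, each with that median and with the median of how far the bonds have come at its saddle points: 274 steps of the kind a retro-Diels-Alder loss of dinitrogen from a 3,6-dihydropyridazine to a diene: -31.5 kcal/mol, 38%; 97 steps of the kind a transfer of two hydrogens from an amine borane to a carbonyl group: -15.3 kcal/mol, 38%; this step's own class, 333 steps: +28.4 kcal/mol, 58%.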